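The bonds to make and to break, by their atom labels, can be read from this drawing: `CO[c:1]1[cH:9][cH:7]c(=O)o[cH:5]1.CO[C:2]#[CH:3]>>CO[C:1]1=[CH:9][C@@H:7]2C(=O)O[C@H:5]1[CH:3]=[C:2]2OC`. The step drawn here, read from left to right, is a Diels-Alder reaction of a 2-pyrone with an alkyne.

The left side has two molecules. The pyrone `COc1ccc(=O)oc1` is a six-membered ring that holds one ring oxygen, a carbonyl group and a methoxy group. The alkyne `C#COC` is methoxyacetylene, a carbon-carbon triple bond with a methoxy group at one end and a hydrogen at the other. The right side has one molecule, `COC1=C[C@@H]2OC(=O)[C@H]1C=C2OC`, a bridged bicyclic lactone.

Two bonds form. C7-C2 joins the alkyne carbon that carries the methoxy group to the ring carbon beside the carbonyl carbon. C5-C3 joins the alkyne carbon that carries the hydrogen to the ring carbon beside the ring oxygen. No bond is lost between any two atoms. With the pyrone drawn in alternating bonds, C7-C9 drops to a single bond and C1-C5 drops to a single bond. C9-C1 rises to a double bond, and C1 is the ring carbon that holds the pyrone's methoxy group. C2-C3 goes from a triple bond to a double bond. In the product, C7 and C5 are the two bridgeheads, each with its hydrogen, and three two-atom bridges link them: C9-C1, C2-C3, and the carbonyl carbon with its oxygen.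

A single level serves throughout, B3LYP-D3(BJ)/def2-SVP in the gas phase, for geometries and harmonic frequencies too; a reaction energy here is the product side's energy less the reactant side's, taken between the separate, relaxed molecules of the two sides; throughout this class two molecules become one. A correction of +4.8 kcal/mol leads from this step's reaction energy of -53.5 kcal/mol in electronic energy to -48.7 kcal/mol with zero-point energy. The correction is a change in zero-point energy, the energy that every vibration keeps even at absolute zero: one molecule made from two has more vibrations than the two had together. Taking every class together, over 22,029 computed steps in which two molecules become one, none larger than 28 non-hydrogen atoms, the corrections have their median at +4.5 kcal/mol; +3.4 kcal/mol to +5.6 kcal/mol holds four in five; where no class is known, add 4.5 kcal/mol to the electronic reaction energy and keep a margin of 1.1 kcal/mol. That count is mostly of cycloadditions, though, and a whole class of any kind can lie outside its margin. Within the class, over 389 counted steps, the correction has its median at +4.1 kcal/mol; +3.7 kcal/mol to +4.6 kcal/mol holds four of five; the step told here stands over that range. With the class known, add 4.1 kcal/mol to a further step's electronic reaction energy to get the one with zero-point energy, with a margin of 0.5 kcal/mol, as far as that range reaches from the median; it is the correction's spread that the margin measures: how accurate the reaction energy is at this level is another matter. For this step the coarser estimate is -49.0 kcal/mol, the computed value -48.7 kcal/mol: 0.3 kcal/mol away, inside the coarser rule's margin of 1.1 kcal/mol. By the class's median, -53.5 kcal/mol plus 4.1 kcal/mol, the estimate for this step is -49.4 kcal/mol: a gap of 0.7 kcal/mol to the computed -48.7 kcal/mol, outside the class's margin of 0.5 kcal/mol; on this step the rule by the count of molecules is the closer of the two.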